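What the forecaster could see were the structures at both ends of the step and the list of bonds that change. What it could not see was any number from the calculation.

What is drawn? The step is `COC(OC)/[C:2](=[N:9]\C)[N:4]=[N+:8]=[N-:3]>>COC(OC)[c:2]1[n:9](C)[n:3][n:8][n:4]1`. As drawn, from left to right, this step is an azide-tetrazole ring closure.

In the reactant, C2 carries the dimethoxymethyl group and is double-bonded to N9, which bears a methyl group. C2 also holds the azide chain, running from N4 through N8 to N3. The product holds a five-membered ring. Its atoms are C2, N9, N3, N8 and N4, and N9-N3 is the new bond that closes it.

What did the forecaster make of this? It pictured the lone pair on N9 attacking N3. It expected that only a rotation of the azide about C2-N4 would be needed, at little cost. It thought the dimethoxymethyl group would raise the barrier slightly, and it expected the methyl on N9 to help a little. The forecaster reasoned that the real price would lie in bringing N9 and N3 together and in giving up azide delocalization before the new ring paid it back. From that it guessed a figure for the barrier.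

The forecaster reasoned that the closure would be clearly exothermic, and that this should pull the transition state toward the reactant side. It argued that a ring closing from a constrained chain would work the other way. The forecaster concluded that the transition state would be central, and it guessed a distance for N9-N3 to go with that.

How high is the climb? What follows is enthalpy at ωB97M-V/def2-TZVP on geometries from B3LYP-D3(BJ)/def2-SVP in the gas phase wherever nothing else is named, with each barrier counted from the reactant at its lowest located minimum. Between the two ends the calculation places a reaction energy of -24.7 kcal/mol in enthalpy between the separate, relaxed molecules of the two sides at ωB97M-V/def2-TZVP//B3LYP-D3(BJ)/def2-SVP in the gas phase. The path has a single stage. Keeping the structures of the saddle point and of the minima on both sides as B3LYP-D3(BJ)/def2-SVP gave them, the barrier in enthalpy above the reactant at its lowest located minimum in the gas phase is 12.5 kcal/mol at B3LYP-D3(BJ)/def2-SVP, 10.7 kcal/mol at B3LYP-D3(BJ)/6-31G(d), 13.1 kcal/mol at ωB97X-D/6-311+G(d,p), 14.2 kcal/mol at ωB97X-D/def2-TZVP and 13.1 kcal/mol at ωB97M-V/def2-TZVP. The blind forecast of 19.0 kcal/mol for the barrier in enthalpy above the reactant at its lowest located minimum at ωB97M-V/def2-TZVP//B3LYP-D3(BJ)/def2-SVP in the gas phase was 5.9 kcal/mol too high.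

Does a continuum around the molecule alter the climb? Toluene comes next: going from the gas phase to a conductor-like polarizable continuum model of toluene at B3LYP-D3(BJ)/def2-SVP, in electronic energy, moves the barrier, counted from the reactant at its lowest located minimum, by 0.3 kcal/mol, which counts as about the same. With the second model, going from the gas phase to the SMD (solvation model based on density) continuum model of toluene at B3LYP-D3(BJ)/def2-SVP, in electronic energy, lowers the barrier, counted from the reactant at its lowest located minimum, by 1.2 kcal/mol. For acetonitrile, going from the gas phase to a conductor-like polarizable continuum model of acetonitrile at B3LYP-D3(BJ)/def2-SVP, in electronic energy, moves the barrier, counted from the reactant at its lowest located minimum, by 0.6 kcal/mol, which counts as about the same. Its second model adds this: going from the gas phase to the SMD (solvation model based on density) continuum model of acetonitrile at B3LYP-D3(BJ)/def2-SVP, in electronic energy, lowers the barrier, counted from the reactant at its lowest located minimum, by 1.5 kcal/mol.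

How far apart are the two ring-closing atoms at the top? The optimised structures have N9-N3 at 1.35 Å at the product end of the path and N9-N3 at 2.21 Å at the transition state. The forecast of 2.05 Å for N9-N3 was 0.16 Å too short.

How far has each bond travelled by then? Charges are IAO charges and bond orders are Wiberg bond orders in the IAO basis, at B3LYP-D3(BJ)/def2-SVP. The ring-closing contact carries a bond order of 0.32 for N9-N3 at the transition state. N9-N3 has made 23% of its change in bond order. Along the rest of the chain the calculation has a bond order of 1.10 for C2-N4, a bond order of 1.78 for N9-C2 and a bond order of 2.21 for N8-N3. The atom N9 carries -0.30 e on N9 at the reactant end of the path and -0.24 e on N9 at the transition state. Its partner N3 carries -0.13 e on N3 at the reactant end of the path and -0.08 e on N3 at the transition state.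

Where on the path does the top stand? The blind forecast that the transition state would be central does not hold: the transition state is early.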